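Read the two partners as drawn. In `C/[N+:5]([CH2-:1])=[CH:9]/[C:8](C)=O` the nitrogen N5 carries a methyl group and the formal positive charge, and it stands between two carbons. C1 is a methylene end with the formal negative charge. C9 is joined to N5 by a double bond, holds one hydrogen and bears an acetyl group through its carbonyl carbon C8. In `C1CC1[CH:3]=[CH2:6]` the double bond C3-C6 has two different ends: C3 holds one hydrogen and a cyclopropyl group, and C6 is a methylene end.

The step as a whole is drawn as `C/[N+:5]([CH2-:1])=[CH:9]/[C:8](C)=O.C1CC1[CH:3]=[CH2:6]>>C[N:5]1[CH2:1][CH2:6][C@@H:3](C2CC2)[C@H:9]1[C:8](C)=O`. The step drawn here, read from left to right, is a 1,3-dipolar cycloaddition of an azomethine ylide to an alkene.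

Two bonds form, C1-C6 and C9-C3, and C3-C6 and N5-C9 each drop to a single bond. The two methylene ends are thus joined to each other, while the carbon with the acetyl group meets the carbon with the cyclopropyl group, and those two groups end up on neighbouring ring atoms. The product holds a five-membered ring with one nitrogen in it, and that nitrogen keeps its methyl group. The transition state studied here is exo, with the carbonyl of the acetyl group s-cis to the N5-C9 double bond.

Unless something else is named, barriers are counted from the complex of the two partners and given in electronic energy, in the gas phase, at B3LYP-D3(BJ)/def2-SVP. Throughout, the bond orders are of Wiberg's kind, in the IAO basis and the charges are IAO charges. The atoms to watch from here on are C9, C3, C1 and C6. 3% into the stretch of the path in which the bonds change, the electronic energy at B3LYP-D3(BJ)/def2-SVP in the gas phase stands at 2.8 kcal/mol above the complex of the two partners; C9-C3 is 3.01 Å long (bond order 0.04), C1-C6 is 2.74 Å long (0.07).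

Where on the path does the transition state lie? The transition state is reached at 36% of the stretch of the path in which the bonds change. The climb to that point comes out as a 7.9 kcal/mol barrier in electronic energy above the complex of the two partners at B3LYP-D3(BJ)/def2-SVP in the gas phase. The same transition state carries an 11.3 kcal/mol barrier in electronic energy above the complex of the two partners at ωB97M-V/def2-TZVP//B3LYP-D3(BJ)/def2-SVP in the gas phase.

How far have the two forming bonds come there? At the transition state the two forming bonds stand, on average, at 30% of their change in bond order; under 40% counts as early and over 60% as late, so it is early; the per cent of the stretch measures something else, the place on the way.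

Do C9-C3 and C1-C6 change together or one after the other? Along the path C1-C6 changes before C9-C3. For each bond taken alone, C1-C6 reaches half of its change at 41% of the stretch of the path in which the bonds change, and C9-C3 reaches half of its change at 62% of that stretch. The path runs in one stage.

C9-C3 and C1-C6 are the bonds to look at again. 99% into the stretch of the path in which the bonds change, the electronic energy at B3LYP-D3(BJ)/def2-SVP in the gas phase stands at 31.8 kcal/mol below the complex of the two partners; C9-C3 is 1.68 Å long (bond order 0.89), C1-C6 is 1.55 Å long (0.99). The path goes on beyond the point at 99% of that stretch: the energy there is still 8.7 kcal/mol above the minimum at the product end of the path. The step comes with a -40.5 kcal/mol reaction energy in electronic energy between the minima at the two ends of the path at B3LYP-D3(BJ)/def2-SVP in the gas phase.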